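`CC[C:6]#[N+:2][CH2-:8].Cl[C:3]#[CH:9]>>CC[C:6]1=[N:2][CH2:8][C:3](Cl)=[CH:9]1`

`CC[C:6]#[N+:2][CH2-:8].CS[C:3]#[CH:9]>>CC[C:6]1=[N:2][CH2:8][C:3](SC)=[CH:9]1`

The pair shown is made of two reactions of a single class: each time, from left to right as drawn, a 1,3-dipolar cycloaddition of a nitrile ylide to an alkyne.

The chloro member and the methylthio member both start from the same nitrile ylide on the left-hand side: an ethyl group on C6, C6 triple-bonded to the positively charged N2, and N2 bonded to the negatively charged methylene carbon C8. Its partner in each case is a terminal alkyne, with C3 triple-bonded to C9 and a hydrogen on C9. The right-hand side of each reaction is a single five-membered ring without formal charges. Two bonds are new there, C6-C9 and C8-C3. No bond is broken outright; the two triple bonds of the left-hand side appear as double bonds in the ring. The one group changed is a chlorine atom in the chloro member and a methylthio group in the methylthio member. On both sides of each reaction it sits directly on C3, an atom that gains the new bond C8-C3.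

The four numbers rest on the structures optimised in the gas phase; two reaction energies within 1.0 kcal/mol of each other are too close to call; otherwise the more negative one is named as the lower; the level B3LYP-D3(BJ)/def2-SVP and electronic energy are common to the four reaction energies; a reaction energy is, for both members, the difference between the separate, relaxed molecules of the two sides, left-hand side subtracted from right-hand side.

In the gas phase the chloro member shows a reaction energy of -101.1 kcal/mol, the methylthio member one of -97.5 kcal/mol; the difference comes to 3.6 kcal/mol, and the lower value belongs to the chloro member.

In a conductor-like polarizable continuum model of acetonitrile, -100.6 kcal/mol is computed as the reaction energy of the chloro member, -96.7 kcal/mol as that of the methylthio member: a difference of 3.9 kcal/mol, and the chloro member lies lower.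

Run the methylthio member's reaction forwards and the chloro member's backwards, on paper: the energy of that exchange is the methylthio member's reaction energy less the chloro member's.

From the gas phase to the conductor-like model of acetonitrile, +0.5 kcal/mol is the shift of the chloro member's reaction energy and +0.8 kcal/mol that of the methylthio member's; with its sign, the difference is +3.6 kcal/mol before and +3.9 kcal/mol after the change, 0.3 kcal/mol apart.

In this class, where 330 pairs of 305 reactions are counted, by size, reaction energies shift by 1.0 kcal/mol in the median and differences change by 0.3 kcal/mol; eight in ten differences change by no more than 0.6 kcal/mol; ranking is possible in the gas phase for 193 pairs: in the conductor-like model of acetonitrile the ranking comes out the same in 177, opposite in none, too close to call in 16; this pair was itself counted for the class.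

For a pair of the class that was not counted, the difference in the conductor-like model of acetonitrile can be put equal to the one in the gas phase, a rule that is off by 0.6 kcal/mol or less eight times out of ten; the ranking is kept in 177 of 193 ranked pairs; single reaction energies are shifted at least twice as much, 1.0 kcal/mol against 0.3 kcal/mol in the median; agreement between the two settings is counted; the accuracy of the continuum model is a separate matter.

For this pair the rule is off by 0.3 kcal/mol, a miss within the 0.6 kcal/mol that covers eight pairs in ten; the chloro member stays the lower member, in the gas phase and in the conductor-like model of acetonitrile.

How often such an estimate holds was counted on some computed cases of the class; for further cases it may hold less often.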